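The reaction `FC(F)(F)c1cccc([C:5](/[CH:4]=[CH:8]\[CH3:9])=[O:3])c1>>FC(F)(F)c1cccc(/[C:5](=[CH:4]/[CH:8]=[CH2:9])[OH:3])c1` has one bond to make, H9-O3, and one to break, H9-C9. The step drawn here, read from left to right, is a [1,5] sigmatropic shift of hydrogen from a methyl group, cis to the carbonyl group, to the oxygen of an enone or enal, giving a dienol. The reactant is an aryl ketone. Its carbonyl carbon C5 carries O3 as the doubly bonded oxygen, the alkene carbon C4 and a benzene ring, and that ring bears a trifluoromethyl group meta to C5. C4 is double-bonded to C8, and each of these two alkene carbons bears one hydrogen. C8 also carries the methyl carbon C9, and H9 is one of the three hydrogens on C9. C5 and C9 stand cis to each other across the C8-C4 double bond. O3 and C9 are linked through the chain of C5, C4 and C8, and H9 passes from one end of this chain to the other. The C5-O3 bond drops to a single bond, and the C8-C4 bond drops to a single bond. In the same step, C4-C5 rises to a double bond and C9-C8 rises to a double bond. In the product, a dienol, O3 is a hydroxyl oxygen bearing the former H9, C5 bears this hydroxyl group and the benzene ring, and C9 is a terminal methylene carbon with two hydrogens. O3 stands cis to C8 across the new C4-C5 double bond. On geometries from B3LYP-D3(BJ)/def2-SVP throughout: electronic energies in the gas phase, with barriers from the reactant at its lowest located minimum. 27.9 kcal/mol at B3LYP/def2-SVP, 27.3 kcal/mol at B3LYP-D3(BJ)/def2-SVP: this step's barrier moves by -0.6 kcal/mol between the two. The median move among 225 steps of its class computed alike is -0.3 kcal/mol; eight of ten moves range from -0.6 kcal/mol to +0.2 kcal/mol: this step lies at the lower edge of that span. The class's median move, -0.3 kcal/mol, is slight, and the allowance is what counts; on a next step computed alike the B3LYP/def2-SVP barrier and the class's median together estimate the barrier that B3LYP-D3(BJ)/def2-SVP would give, allowance 0.5 kcal/mol: no fewer than eight of ten counted steps lay within the allowance. With no median added, this step's two barriers, 27.9 kcal/mol and 27.3 kcal/mol, are 0.6 kcal/mol apart; the class's median added gives a sum of 27.6 kcal/mol, 0.3 kcal/mol away: within the allowance. This step belongs to the 225 steps counted.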